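`C1CO[B:2]([CH2:9][CH:6]=[CH2:7])O1.N#CC[C:8](CC#N)=[O:5]`

Start with the ring of six atoms at the transition state, and walk around it with me: B2, O5, C8, C7, C6, C9, and back to B2. Which molecules bring these atoms? Here is the reaction as drawn: `C1CO[B:2]([CH2:9][CH:6]=[CH2:7])O1.N#CC[C:8](CC#N)=[O:5]>>N#CC[C:8](CC#N)([CH2:7][CH:6]=[CH2:9])[O:5][B:2]1OCCO1`. The step drawn here, read from left to right, is an allylboration of a ketone with two like groups, in which the allyl group passes to the carbonyl carbon over a ring of six as boron passes to oxygen, giving a boron alkoxide.

Now read the structures. On the left, B2 belongs to a five-membered ring with two oxygen atoms and carries the allyl chain through C9. C9 is bonded to C6, and C6 is double-bonded to C7. In the ketone, O5 is the carbonyl oxygen on C8, and C8 carries two identical arms, each a methylene group bearing a cyano group.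

What has to change? Two bonds form, C7-C8 and B2-O5, and one breaks, C9-B2. C6-C9 rises to a double bond, while C7-C6 and O5-C8 each drop to a single bond. On the right, the allyl chain hangs from C8 through C7, its other end.

Where was the saddle point found? The saddle point and the minima on both sides were optimised at B3LYP-D3(BJ)/def2-SVP, and in the optimised transition state the six ring atoms form a boat. Every other level you meet here is a single point on those geometries. Two questions are open. How high is the barrier for this step? And how far does that number differ from one level to another?

Barriers are counted from the separated molecules; unless something else is named they are given in electronic energy, in the gas phase, at B3LYP-D3(BJ)/def2-SVP.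

Which way does each change of level take the number? Begin with the basis set. In electronic energy in the gas phase, the change from B3LYP-D3(BJ)/def2-SVP to B3LYP-D3(BJ)/6-31G(d)//B3LYP-D3(BJ)/def2-SVP moves the barrier, counted from the separated molecules, by 0.4 kcal/mol, which counts as about the same. Now bring in M06-2X/def2-TZVP. In electronic energy in the gas phase, the change from B3LYP-D3(BJ)/def2-SVP to M06-2X/def2-TZVP//B3LYP-D3(BJ)/def2-SVP raises the barrier, counted from the separated molecules, by 5.5 kcal/mol. What about ωB97X-D/def2-TZVP? In electronic energy in the gas phase, the change from B3LYP-D3(BJ)/def2-SVP to ωB97X-D/def2-TZVP//B3LYP-D3(BJ)/def2-SVP raises the barrier, counted from the separated molecules, by 9.6 kcal/mol.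

And the barriers themselves, in the same order, starting from the geometry's own level? In the calculation, the barrier in electronic energy above the separated molecules in the gas phase, always with the saddle point and the minima on both sides as optimised at B3LYP-D3(BJ)/def2-SVP, comes to 6.9 kcal/mol at B3LYP-D3(BJ)/def2-SVP, 7.3 kcal/mol at B3LYP-D3(BJ)/6-31G(d), 12.4 kcal/mol at M06-2X/def2-TZVP and 16.5 kcal/mol at ωB97X-D/def2-TZVP.

Now take the whole step, from the two molecules on the left to the boron alkoxide on the right. The calculation gives a reaction energy of -46.0 kcal/mol in electronic energy between the separate, relaxed molecules of the two sides at B3LYP-D3(BJ)/def2-SVP in the gas phase. Beside it you can place a reaction energy of -45.8 kcal/mol in electronic energy between the separate, relaxed molecules of the two sides at B3LYP-D3(BJ)/6-31G(d)//B3LYP-D3(BJ)/def2-SVP in the gas phase. Next comes a reaction energy of -47.0 kcal/mol in electronic energy between the separate, relaxed molecules of the two sides at M06-2X/def2-TZVP//B3LYP-D3(BJ)/def2-SVP in the gas phase. The last entry for this step is a reaction energy of -41.9 kcal/mol in electronic energy between the separate, relaxed molecules of the two sides at ωB97X-D/def2-TZVP//B3LYP-D3(BJ)/def2-SVP in the gas phase.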